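How high is the barrier of the step `C[Si](C)(C)C[C@@H:7]1[CH:6]=[CH:8][CH2:9][S@:2](=O)[O:5]1>>C[Si](C)(C)C/[CH:7]=[CH:6]/[CH:8]=[CH2:9].O=[S:2]=[O:5]`, and which number is meant by "the barrier"?

C7 carries the trimethylsilylmethyl group and a ring bond to O5. C9 is a ring methylene bonded to S2, and S2 carries a second oxygen beside O5. C6 and C8 share the ring's double bond, which lies between C7 and C9. C7, C6, C8, C9, S2 and O5 make a ring of six atoms. Reading the two sides of the drawing, C7-O5 breaks and C9-S2 breaks. C6-C8 drops to a single bond, C9-C8 rises to a double bond, C6-C7 rises to a double bond, and O5-S2 rises to a double bond.

The step drawn here, read from left to right, is a retro-hetero-Diels-Alder loss of sulfur dioxide from a sultine to a diene.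

The forecaster reasoned that silicon one carbon away from C7 would stabilize the cation-like or radical-like character developing there. The forecaster reasoned that sultine rings would form reversibly under mild warming, and that the barrier should stay within reach of such warming. The forecaster argued that the released sulfur dioxide would gain entropy, but that electronic energy would not see this gain. The forecaster expected the loss of sulfur dioxide to be somewhat uphill in electronic energy.

The calculation locates a transition state in which the reacting atoms form a ring of six atoms, endo. Numbers for it need a convention. Unless something else is named, an energy here is an electronic energy at ωB97M-V/def2-TZVP on geometries from B3LYP-D3(BJ)/def2-SVP in the gas phase, and a barrier is counted from the reactant at its lowest located minimum.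

The bare electronic energy comes first, and the saddle point stands at a barrier of 19.6 kcal/mol in electronic energy above the reactant at its lowest located minimum at ωB97M-V/def2-TZVP//B3LYP-D3(BJ)/def2-SVP in the gas phase. Concerning this height, the blind forecast of 23.0 kcal/mol for the barrier in electronic energy above the reactant at its lowest located minimum at ωB97M-V/def2-TZVP//B3LYP-D3(BJ)/def2-SVP in the gas phase came out 3.4 kcal/mol too high.

The kinds of energy now follow one another, all for the same saddle point. Zero-point energy enters with a barrier of 18.1 kcal/mol in electronic energy with zero-point energy above the reactant at its lowest located minimum at ωB97M-V/def2-TZVP//B3LYP-D3(BJ)/def2-SVP in the gas phase. Enthalpy is the next kind, and the calculation has a barrier of 18.2 kcal/mol in enthalpy above the reactant at its lowest located minimum at ωB97M-V/def2-TZVP//B3LYP-D3(BJ)/def2-SVP in the gas phase. Free energy comes next, as a barrier of 18.1 kcal/mol in free energy (harmonic, 1 atm) above the reactant at its lowest located minimum at ωB97M-V/def2-TZVP//B3LYP-D3(BJ)/def2-SVP in the gas phase.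

The treatment of low modes after Grimme gives each vibration an entropy between that of a harmonic oscillator and that of a free rotor, closer to the rotor the softer the vibration, while zero-point energy and enthalpy stay harmonic. This treatment leaves a barrier of 18.0 kcal/mol in free energy (low modes after Grimme, 1 atm) above the reactant at its lowest located minimum at ωB97M-V/def2-TZVP//B3LYP-D3(BJ)/def2-SVP in the gas phase.

The standard state is the last thing on the list. The harmonic treatment then gives a barrier of 18.1 kcal/mol in free energy (harmonic, 1 M) above the reactant at its lowest located minimum at ωB97M-V/def2-TZVP//B3LYP-D3(BJ)/def2-SVP in the gas phase. The treatment of low modes gives a barrier of 18.0 kcal/mol in free energy (low modes after Grimme, 1 M) above the reactant at its lowest located minimum at ωB97M-V/def2-TZVP//B3LYP-D3(BJ)/def2-SVP in the gas phase.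

The step leads on to sulfur dioxide and the diene. The path ends with a reaction energy of 3.9 kcal/mol in electronic energy between the minima at the two ends of the path at ωB97M-V/def2-TZVP//B3LYP-D3(BJ)/def2-SVP in the gas phase. The geometry method has a reaction energy of 4.6 kcal/mol in electronic energy between the minima at the two ends of the path at B3LYP-D3(BJ)/def2-SVP in the gas phase. The last figure is a reaction energy of 9.1 kcal/mol in electronic energy between the separate, relaxed molecules of the two sides at ωB97M-V/def2-TZVP//B3LYP-D3(BJ)/def2-SVP in the gas phase. The blind forecast of 8.0 kcal/mol for the reaction energy in electronic energy between the separate, relaxed molecules of the two sides at ωB97M-V/def2-TZVP//B3LYP-D3(BJ)/def2-SVP in the gas phase came out 1.1 kcal/mol too low, which counts as a hit.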